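The azide `C[Si](C)(C)[N:1]=[N+:2]=[N-:5]` carries a trimethylsilyl group on N1, and its far end is the terminal nitrogen N5. In the alkene `[CH2:4]=[CH:7]OC(C)=O` the acetoxy oxygen sits on C7, and C4 is an unsubstituted methylene end. To reach the product `CC(=O)O[C@H:7]1[CH2:4][N:5]=[N:2][N:1]1[Si](C)(C)C`, N1-C7 forms and N5-C4 forms, so a ring closes. At the saddle point the reacting atoms N1, N2, N5, C4 and C7 make up a ring of five atoms.

The forecaster reasoned that no bond is broken outright and that the energy balance should depend on how the new sigma bonds repay the lost alkene pi bond. It reasoned that the acetoxy oxygen donates into the double bond, and it expected this donor to ease the barrier somewhat relative to an ordinary monosubstituted alkene. The silyl group was thought to act only as a weak sigma donor that should leave the barrier nearly unchanged. The forecaster expected the ring product to lie clearly below the starting molecules.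

A convention comes before any energy: barriers are counted from the separated molecules; unless something else is named they are given in electronic energy, in the gas phase, at ωB97M-V/def2-TZVP//B3LYP-D3(BJ)/def2-SVP. For this saddle point the calculation gives a barrier in electronic energy above the separated molecules at ωB97M-V/def2-TZVP//B3LYP-D3(BJ)/def2-SVP in the gas phase that comes to 20.4 kcal/mol. The blind forecast of 19.5 kcal/mol for the barrier in electronic energy above the separated molecules at ωB97M-V/def2-TZVP//B3LYP-D3(BJ)/def2-SVP in the gas phase lies 0.9 kcal/mol under the calculated value and counts as a hit. On the energy of the whole step, the blind forecast of -25.0 kcal/mol for the reaction energy in electronic energy between the separate, relaxed molecules of the two sides at ωB97M-V/def2-TZVP//B3LYP-D3(BJ)/def2-SVP in the gas phase lies 5.0 kcal/mol over the calculated value.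

The same saddle point carries other numbers once the kind of energy is changed. With vibrations at rest included, going from electronic energy to electronic energy with zero-point energy at B3LYP-D3(BJ)/def2-SVP in the gas phase raises the barrier, counted from the separated molecules, by 1.3 kcal/mol. As for the thermal step, going from electronic energy to enthalpy at B3LYP-D3(BJ)/def2-SVP in the gas phase moves the barrier, counted from the separated molecules, by 0.5 kcal/mol, which counts as about the same. The free energy of activation is the free-energy difference between the saddle point and its reference state, with thermal and entropic terms included at a stated temperature and standard state. In the harmonic treatment, going from electronic energy to free energy (harmonic, 1 atm) at B3LYP-D3(BJ)/def2-SVP in the gas phase raises the barrier, counted from the separated molecules, by 15.4 kcal/mol. With the low modes treated after Grimme and the standard state changed, the optimised structures yield a barrier in free energy (low modes after Grimme, 1 M) above the separated molecules at ωB97M-V/def2-TZVP//B3LYP-D3(BJ)/def2-SVP in the gas phase that comes to 34.3 kcal/mol.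

Next the level is varied: keeping the structures of the saddle point and of the minima on both sides as B3LYP-D3(BJ)/def2-SVP gave them, the barrier in electronic energy above the separated molecules in the gas phase is 13.9 kcal/mol at B3LYP-D3(BJ)/def2-SVP, 22.8 kcal/mol at M06-2X/def2-TZVP, 18.2 kcal/mol at ωB97X-D/def2-SVP, 23.3 kcal/mol at ωB97X-D/def2-TZVP and 20.4 kcal/mol at ωB97M-V/def2-TZVP. Two continuum media remain. For the first, going from the gas phase to a conductor-like polarizable continuum model of toluene at B3LYP-D3(BJ)/def2-SVP, in electronic energy, raises the barrier, counted from the separated molecules, by 1.3 kcal/mol. For the second, going from the gas phase to a conductor-like polarizable continuum model of acetonitrile at B3LYP-D3(BJ)/def2-SVP, in electronic energy, raises the barrier, counted from the separated molecules, by 2.2 kcal/mol.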